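`O=c1o[cH:4][cH:9][cH:7][cH:3]1.COC(OC)[CH:1]=[CH2:5]>>COC(OC)[C@H:1]1[C@@H:3]2C(=O)O[C@@H:4]([CH:9]=[CH:7]2)[CH2:5]1`

`O=c1o[cH:4][cH:9][cH:7][cH:3]1.Cc1ccc([CH:1]=[CH2:5])cc1>>Cc1ccc([C@H:1]2[C@@H:3]3C(=O)O[C@@H:4]([CH:9]=[CH:7]3)[CH2:5]2)cc1`

One class holds both reactions shown: taken from left to right as drawn, either one is a Diels-Alder reaction of a 2-pyrone with an alkene.

Same in both reactions: the left-hand side has the pyrone `O=c1[cH:3][cH:7][cH:9][cH:4]o1`, a six-membered ring with one ring oxygen and a carbonyl carbon next to it, plus an alkene whose methylene end is C5 and whose substituted carbon is C1. The right-hand side is one molecule in each case, a bridged bicycle. Note for later: the bond changes are identical in the dimethoxymethyl member and the 4-methylphenyl member. Two bonds form, C3-C1 and C4-C5, and neither has a counterpart on the left. Nothing is cut into separate pieces, since no bond between two atoms disappears altogether. What goes is multiple-bond character: C1-C5 drops to a single bond, and so do C3-C7 and C9-C4 in the pyrone ring, while C7-C9 rises to a double bond. C3 is the ring carbon attached to the carbonyl carbon, and C4 is the one attached to the ring oxygen.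

The one changed group sits on C1, so directly on an atom whose bonds change, on both sides of the arrow. In the dimethoxymethyl member, C1 carries a carbon bearing two methoxy groups. In the 4-methylphenyl member, C1 carries a benzene ring, with the methyl group further off at the ring position opposite C1. On the right-hand side, C1 is bonded to that group, to C3 and to C5.

Right-hand side less left-hand side, taken between the separate, relaxed molecules of the two sides: that is either member's reaction energy; only the kind of energy changes; level and medium stay B3LYP-D3(BJ)/def2-SVP and the gas phase; the four numbers rest on the structures optimised at B3LYP-D3(BJ)/def2-SVP, on which the harmonic frequencies are computed at the same level; lower means further towards the negative; at 1.0 kcal/mol or less apart, two reaction energies are too close to call; in the free energies the temperature is 298.15 K and each molecule is an ideal gas at 1 atm; a product that is one molecule has less free motion than the two reactants had, and only the free energy counts that loss of entropy.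

For the reaction energy in electronic energy the calculation returns -27.3 kcal/mol for the dimethoxymethyl member and -23.3 kcal/mol for the 4-methylphenyl member; the dimethoxymethyl member's reaction energy is the lower of the two, by 4.0 kcal/mol.

The dimethoxymethyl member has a reaction energy of -8.9 kcal/mol in free energy, the 4-methylphenyl member one of -4.6 kcal/mol; the dimethoxymethyl member's reaction energy is the lower of the two, by 4.3 kcal/mol.

The difference, the 4-methylphenyl member's reaction energy less the dimethoxymethyl member's, is what a formal exchange would cost or give: the 4-methylphenyl member's reaction forwards together with the dimethoxymethyl member's backwards.

From electronic energy to free energy, +18.4 kcal/mol is the shift of the dimethoxymethyl member's reaction energy and +18.7 kcal/mol that of the 4-methylphenyl member's; the difference was +4.0 kcal/mol and becomes +4.3 kcal/mol: a change of 0.3 kcal/mol.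

For this class the count runs over 178 pairs, which draw on 125 reactions: signs aside, the median is 18.7 kcal/mol for a reaction energy's shift and 0.3 kcal/mol for a difference's change, and 0.7 kcal/mol bounds the change in eight pairs out of ten; ranking is possible in electronic energy for 124 pairs: in free energy the ranking comes out the same in 109, opposite in none, too close to call in 15; this pair was itself counted.

On a further pair from this class, the difference in electronic energy serves as the estimate in free energy, to within 0.7 kcal/mol eight times out of ten; in 109 of the 124 ranked pairs the lower member stays the same; the 0.3 kcal/mol of a difference compares with 18.7 kcal/mol for a reaction energy on its own: at least double; the counts compare one setting with the other and give no verdict on the harmonic treatment.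

This pair's own difference changes by 0.3 kcal/mol between the two settings, within the rule's 0.7 kcal/mol; in electronic energy as in free energy, the lower reaction energy belongs to the dimethoxymethyl member.

How often such an estimate holds was counted on some computed cases of the class; for further cases it may hold less often.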